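Read the reaction as drawn: `COC(=O)[C:9](Cl)=[CH2:2].C[C:7](=[O:4])[O:5][OH:1]>>COC(=O)[C@:9]1(Cl)[CH2:2][O:1]1.C[C:7]([OH:4])=[O:5]`. On the alkene, C9 carries a chlorine atom and the ester group, and C2 beside it is a bare methylene end. On the peracid, O1 carries H1 and is bonded to O5; O5 is bonded to C7, which also bears O4 and a methyl group. Both C2-O1 and C9-O1 form, O1-O5 and O1-H1 break, and H1 ends up on O4 through the new bond H1-O4. As drawn, from left to right, this step is an epoxidation of an alkene by a peracid (the Prilezhaev reaction).

How high is the climb from the two separated molecules to the saddle point? And does that one saddle point carry one number or several, once the kind of energy or the method changes?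

The level is ωB97M-V/def2-TZVP//B3LYP-D3(BJ)/def2-SVP in the gas phase and the energies are given in electronic energy, unless something else is named; a barrier is counted from the separated molecules. For this saddle point the calculation finds a barrier in electronic energy above the separated molecules at ωB97M-V/def2-TZVP//B3LYP-D3(BJ)/def2-SVP in the gas phase that comes to 29.4 kcal/mol.

What becomes of that figure once the molecules are allowed to vibrate? Zero-point energy comes next, and with it the step has a barrier in electronic energy with zero-point energy above the separated molecules at ωB97M-V/def2-TZVP//B3LYP-D3(BJ)/def2-SVP in the gas phase that comes to 29.1 kcal/mol. Enthalpy stands beside that, as a barrier in enthalpy above the separated molecules at ωB97M-V/def2-TZVP//B3LYP-D3(BJ)/def2-SVP in the gas phase that comes to 29.2 kcal/mol. Free energy brings a barrier in free energy (harmonic, 1 atm) above the separated molecules at ωB97M-V/def2-TZVP//B3LYP-D3(BJ)/def2-SVP in the gas phase that comes to 39.8 kcal/mol.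

The soft vibrations can be handled another way. The treatment of low modes after Grimme gives each vibration an entropy between that of a harmonic oscillator and that of a free rotor, the softer the vibration the closer to the rotor, while zero-point energy and enthalpy stay harmonic. Handled that way, the same saddle point has a barrier in free energy (low modes after Grimme, 1 atm) above the separated molecules at ωB97M-V/def2-TZVP//B3LYP-D3(BJ)/def2-SVP in the gas phase that comes to 41.5 kcal/mol.

The remaining choice is the standard state. The harmonic treatment now gives a barrier in free energy (harmonic, 1 M) above the separated molecules at ωB97M-V/def2-TZVP//B3LYP-D3(BJ)/def2-SVP in the gas phase that comes to 37.9 kcal/mol. The treatment of the soft vibrations gives a barrier in free energy (low modes after Grimme, 1 M) above the separated molecules at ωB97M-V/def2-TZVP//B3LYP-D3(BJ)/def2-SVP in the gas phase that comes to 39.6 kcal/mol.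

Now leave the structures as they are. What does each method give for the same geometries? The barrier in electronic energy above the separated molecules in the gas phase, always with the saddle point and the minima on both sides as optimised at B3LYP-D3(BJ)/def2-SVP, comes to 15.9 kcal/mol at B3LYP-D3(BJ)/def2-SVP, 30.0 kcal/mol at M06-2X/6-311+G(d,p), 29.7 kcal/mol at M06-2X/6-31G(d), 26.0 kcal/mol at ωB97X-D/6-311+G(d,p) and 29.4 kcal/mol at ωB97M-V/def2-TZVP.

How does each compare with the method that produced the geometries? In electronic energy in the gas phase, the change from B3LYP-D3(BJ)/def2-SVP to M06-2X/6-311+G(d,p)//B3LYP-D3(BJ)/def2-SVP raises the barrier, counted from the separated molecules, by 14.1 kcal/mol. Likewise, in electronic energy in the gas phase, the change from B3LYP-D3(BJ)/def2-SVP to M06-2X/6-31G(d)//B3LYP-D3(BJ)/def2-SVP raises the barrier, counted from the separated molecules, by 13.8 kcal/mol. Also, in electronic energy in the gas phase, the change from B3LYP-D3(BJ)/def2-SVP to ωB97X-D/6-311+G(d,p)//B3LYP-D3(BJ)/def2-SVP raises the barrier, counted from the separated molecules, by 10.1 kcal/mol.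

That leaves where the step leads: to the ring compound `COC(=O)[C@]1(Cl)CO1` and the acid `CC(=O)O`. The step shows a reaction energy in electronic energy between the minima at the two ends of the path at ωB97M-V/def2-TZVP//B3LYP-D3(BJ)/def2-SVP in the gas phase that comes to -49.9 kcal/mol. The path also shows a reaction energy in electronic energy between the minima at the two ends of the path at B3LYP-D3(BJ)/def2-SVP in the gas phase that comes to -47.7 kcal/mol.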